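The first reaction is drawn as `[H]/N=[CH:12]/[C:1](N)=O.C[C:5](N)=[O:4]>>[H]/N=[CH:12]/[C:5](C)(N)[O:4][C:1](N)=O`. The second reaction is drawn as `C[CH3:10].N=[C:8]=[N:6]C=O>>[H]/N=[C:8](/[NH:6]C=O)[CH2:10]C`. Each drawing carries labels on its reacting atoms, and a label is read in its own drawing alone.

Take the first reaction. Going in is `[H]/N=[CH:12]/[C:1](N)=O`, a primary amide whose carbonyl carbon C1 carries an amino group and is bonded to C12. That atom C12 is an imine carbon: it bears one hydrogen and a double bond to a nitrogen that bears a hydrogen of its own. Beside it stands `C[C:5](N)=[O:4]`, acetamide, whose carbonyl carbon C5 carries a methyl group and an amino group and has its double bond to the oxygen O4.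

Four bonds change. C5-C12 forms, and O4-C1 forms as well. C1-C12 breaks. C5-O4 drops to a single bond. The atoms C1, C12, C5 and O4 are the reacting atoms, and at the transition state they form a ring of four atoms. None of the four changing bonds ends at a hydrogen, and the amino groups and the methyl group stay untouched.

The end of the step is `[H]/N=[CH:12]/[C:5](C)(N)[O:4][C:1](N)=O`. The carbon C5 now has four neighbouring groups: the methyl group, the amino group, the imine carbon C12 and the oxygen O4. The oxygen O4 bridges C5 and C1, and C1 keeps its amino group and its own carbonyl oxygen. That unit is a carbamate, absent at the start. The imine unit is intact, with C12 attached to a new carbon neighbour, and the carbonyl group of acetamide is gone.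

All barriers here stand at ωB97M-V/def2-TZVP on geometries from B3LYP-D3(BJ)/def2-SVP in the gas phase; each barrier is counted from the separated molecules. Zero-point and thermal terms come from a frequency calculation at B3LYP-D3(BJ)/def2-SVP, at 298.15 K. The first reaction's barrier in kcal/mol: electronic energy 70.7; with zero-point energy 71.0; enthalpy 69.9; free energy (harmonic, 1 atm) 85.4; free energy (low modes after Grimme, 1 M) 83.0.

The second reaction starts from `C[CH3:10]`, ethane, a hydrocarbon with single bonds alone; C10 is one of its carbons and H10 one of the hydrogens on it. Beside it stands `N=[C:8]=[N:6]C=O`, a carbodiimide unit: the central carbon C8 has one double bond to a nitrogen that bears a hydrogen and another double bond to N6, and N6 carries a formyl group.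

Here too four bonds change. C10-C8 forms, and N6-H10 forms as well. C10-H10 breaks. N6-C8 drops to a single bond. The atoms C10, H10, N6 and C8 are the reacting atoms, and at the transition state they form a ring of four atoms.

The end of the step is `[H]/N=[C:8](/[NH:6]C=O)[CH2:10]C`. The carbon C8 now carries an ethyl group, built from the ethane, and keeps its double bond to the outer nitrogen. The atom N6 holds the former H10 beside the formyl group, which stands unchanged. The chain of two adjacent double bonds at C8 is gone, and an amidine unit stands in its place.

From electronic energy to free energy, the second reaction's barrier in kcal/mol reads 71.4 (electronic energy), 69.3 (zero-point energy added), 68.8 (enthalpy), 79.4 (free energy, harmonic, 1 atm), 77.7 (free energy, low modes after Grimme, 1 M).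

Moving the standard state from 1 atm to 1 M lowers both free-energy barriers by 1.9 kcal/mol at 298.15 K (RT ln 24.46): in each reaction two molecules become one saddle point.

The low modes' treatment after Grimme moves the first reaction's barrier by -0.5 and the second's by +0.2 kcal/mol in the last step, apart from the standard state.

Now the two drawings beside each other. In each, a new carbon-carbon bond appears, a second new bond appears, one bond is lost, and one double bond to a heteroatom ends up single. In each, the reacting atoms form a ring of four atoms at the transition state. The molecules differ in much else. The first reaction brings amide groups on both molecules that go in; the second reaction sets a bare hydrocarbon beside a chain of nitrogen, carbon and nitrogen that ends in a formyl group. The bond lost in the first reaction joins carbon to carbon; the bond lost in the second joins carbon to hydrogen. The ring of the first reaction holds three carbons and one oxygen, the ring of the second two carbons, one nitrogen and one hydrogen. In the second drawing H10 stands in the ring itself, between C10 and N6. In the first drawing every hydrogen stays outside the ring.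

Read side by side, one or more of the bonds that form or break in the second reaction end at a hydrogen atom, in the first reaction none does; both start from two molecules and end as one; the two are paired because their electronic barriers lie within 5.0 kcal/mol, their heavy atoms within three, they share no molecule and are not of one class.

In electronic energy the two barriers lie within 1.0 kcal/mol of each other; in free energy (low modes after Grimme, 1 M) the first reaction's is the higher by 5.3 kcal/mol.

Zero-point energy gives +2.4, the step to enthalpy -0.6, the step to free energy +4.9 and the last step -0.7 kcal/mol to the first reaction's barrier less the second's: in sum +6.0 kcal/mol, from -0.7 kcal/mol in electronic energy to +5.3 kcal/mol in free energy (low modes after Grimme, 1 M); a plus raises the first reaction's barrier against the second's.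

The largest of the four parts is that of the step to free energy; among pairs of this kind (a hydrogen at the changing bonds in one reaction alone; both from two molecules to one) chosen as this one is, computed alike, in which one step leads at all, it is that step in 42 of every 100; the parts of the step to free energy and of the last step have opposite signs.

Going from enthalpy to free energy (harmonic, 1 atm) moves the first reaction's barrier by +15.5 and the second reaction's by +10.6 kcal/mol: the first reaction's step is the higher by 4.9 kcal/mol.

The first reaction: translation +10.8, rotation +6.1, vibrations -1.4 kcal/mol: together the step of +15.5 kcal/mol from enthalpy to free energy (harmonic, 1 atm).

The second reaction's step from enthalpy to free energy (harmonic, 1 atm), +10.6 kcal/mol, by its parts: +10.5 from translation, +3.8 from rotation, -3.7 kcal/mol from vibrations.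

The gap between the two steps comes from the motion of whole molecules (translation and rotation), 2.6 kcal/mol, and, the same way, from the vibrations, 2.3 kcal/mol; the larger of the two differences comes from the motion of whole molecules in 82 of 100 pairs of this kind in which this step leads.

In this pair, as in 67 of 100 of its kind, the lower zero-point step is that of the reaction with a hydrogen among the atoms whose bonds form or break; here every pair of the kind is counted, whichever step leads, and only the two zero-point steps are compared.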